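`C/[CH:9]=[N+:8](/C)[O-:4].CCOC[C:3]#[CH:7]>>CCOC[C:3]1=[CH:7][C@@H:9](C)[N:8](C)[O:4]1`

`C/[CH:9]=[N+:8](/C)[O-:4].FC(F)(F)OC[C:3]#[CH:7]>>C[C@H:9]1[N:8](C)[O:4][C:3](COC(F)(F)F)=[CH:7]1`

The two reactions drawn here belong to one class: read from left to right, each is a 1,3-dipolar cycloaddition of a nitrone to an alkyne.

The nitrone is the same in both reactions: C9 carries a methyl group and one hydrogen and is double-bonded to N8, which carries the second methyl group, a formal positive charge and O4, the atom with the formal negative charge. The alkyne has the same reacting end in both: a triple bond C3-C7 with a hydrogen on C7 and a methylene carbon on C3. In the ethoxy member and the trifluoromethoxy member alike, two bonds form, C9-C7 and O4-C3, and no bond is drawn as breaking. C9-N8 drops to a single bond, and C7-C3 goes from a triple to a double bond. The one group that is changed stands on the methylene carbon: an ethoxy group in the ethoxy member, a trifluoromethoxy group in the trifluoromethoxy member. Its oxygen is bonded to the methylene carbon, and that carbon is bonded to C3: the group stands further off from the reacting atoms, with the methylene carbon between it and C3. Each product is an uncharged five-membered ring of O4, C3, C7, C9 and N8, with a double bond C3-C7 and a stereocentre at C9.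

All barriers here are electronic energies from one level, B3LYP-D3(BJ)/def2-SVP; gaps of 1.0 kcal/mol or less are left uncalled; no structure is optimised anew in the solvent model: the geometries are the gas-phase ones; both members' barriers are counted from the separated molecules. In the gas phase the calculation gives 8.1 kcal/mol for the ethoxy member and 5.2 kcal/mol for the trifluoromethoxy member; the gap is 2.9 kcal/mol, and the lower barrier is the trifluoromethoxy member's. For the ethoxy member the barrier in a conductor-like polarizable continuum model of toluene is 10.3 kcal/mol, for the trifluoromethoxy member it is 7.7 kcal/mol, a gap of 2.6 kcal/mol with the trifluoromethoxy member as the lower. The change from the gas phase to the conductor-like model of toluene moves the ethoxy member's barrier by +2.2 kcal/mol and the trifluoromethoxy member's by +2.5 kcal/mol: the gap (the trifluoromethoxy member's barrier less the ethoxy member's) goes from -2.9 kcal/mol to -2.6 kcal/mol and so moves by 0.3 kcal/mol. Among 334 counted pairs that 339 reactions of the class form, the sizes of the moves have these medians: 2.2 kcal/mol for a barrier, 0.2 kcal/mol for a gap; for eight of ten gaps the move is 0.5 kcal/mol or less; among the 224 pairs with a called gap in the gas phase the order is the same in the conductor-like model of toluene for 210, the other way round for none and too close to call for 14; the count takes in this pair too. Should a further pair of this class come up, the gap in the gas phase carries over to the conductor-like model of toluene as it is, within 0.5 kcal/mol in eight cases of ten; against a gap's 0.2 kcal/mol, a barrier's own median move is 2.2 kcal/mol: twice as much or more; the 0.5 kcal/mol comes from the spread of the gaps' moves and says nothing of the error of the continuum model. With 0.3 kcal/mol, the move of this pair's gap lies within the allowance of 0.5 kcal/mol; the pair's order holds: the trifluoromethoxy member has the lower barrier in the gas phase and in the conductor-like model of toluene.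

How often such an estimate holds was counted on some computed cases of the class; for further cases it may hold less often.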